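Bonds to account for in `C[C:4]#[N+:1][S-:9].C1C[C:8](=[O:6])C1>>C[C:4]1=[N:1][S:9][O:6][C:8]12CCC2`: C4-C8 and S9-O6 are the two that form, and no atom leaves either partner.

As drawn, from left to right, this step is a 1,3-dipolar cycloaddition of a nitrile sulfide to a carbonyl group.

This way round is one of two ways in which these two partners could add; calculation alone does not settle which way such partners take in an experiment.

On the left stands the nitrile sulfide `C[C:4]#[N+:1][S-:9]`: C4 carries a methyl group and is triple-bonded to N1, and N1 is bonded to S9, with a formal plus charge on N1 and a formal minus charge on S9. Its partner is the four-membered cyclic ketone `[O:6]=[C:8]1CCC1`, where C8 carries O6 by a double bond and has a ring methylene group on each side. On the right stands one molecule, `C[C:4]1=[N:1][S:9][O:6][C:8]12CCC2`, with a five-membered ring of C4, N1, S9, O6 and C8 and no formal charges. C4-N1 is drawn there as a double bond, and C8-O6 drops to a single bond. C8 is now the spiro atom shared by the five-membered and four-membered rings, bonded to O6, C4 and two methylene carbons.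

Both levels are run on one set of geometries, from B3LYP-D3(BJ)/def2-SVP; the comparison is of electronic energies in the gas phase; reaction energies are differences between the separate, relaxed molecules of the two sides.

For this step the calculation gives a reaction energy of -12.5 kcal/mol at B3LYP-D3(BJ)/def2-SVP and of -22.4 kcal/mol at ωB97M-V/def2-TZVP, a shift of -9.9 kcal/mol.

In this class, with 63 steps counted, the shift has a median of -8.3 kcal/mol, eight of ten from -10.0 kcal/mol to -6.9 kcal/mol; this step is not among those counted; it lies inside that span.

For a further step in this class, its reaction energy at B3LYP-D3(BJ)/def2-SVP less 8.3 kcal/mol stands for the one at ωB97M-V/def2-TZVP, usually to within 1.7 kcal/mol (how far that span reaches from its median); the margin tells how well the one level can stand in for the other in this class, not how accurate either is.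

On this step: -12.5 kcal/mol less 8.3 kcal/mol gives -20.8 kcal/mol; at ωB97M-V/def2-TZVP the calculation gives -22.4 kcal/mol, a gap of 1.6 kcal/mol, inside the margin.

How often such an estimate holds was counted on some computed cases of the class; for further cases it may hold less often.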